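`O=c1o[cH:9][cH:4][cH:3][c:7]1Cl.[CH:8]#[CH:1]>>O=C1O[C@@H:9]2[CH:4]=[CH:3][C@@:7]1(Cl)[CH:8]=[CH:1]2`

`O=c1o[cH:9][cH:4][cH:3][c:7]1Cl.c1coc([C:8]#[CH:1])n1>>O=C1O[C@H:9]2[CH:4]=[CH:3][C@:7]1(Cl)[C:8](c1ncco1)=[CH:1]2`

Each of the two reactions drawn here, read from left to right, is a Diels-Alder reaction of a 2-pyrone with an alkyne.

In both the hydrogen member and the oxazol-2-yl member, the first molecule is one and the same chlorinated pyrone, a six-membered ring that holds one oxygen atom and a carbonyl group. Chlorine sits on C7, which is bonded to the carbonyl carbon. The ring continues from C7 through C3 and C4 to C9, which is bonded to the ring oxygen. C7-C3 and C4-C9 are the double bonds of the diene, and C3-C4 is the single bond between them. In each reaction two bonds form, C7-C8 and C9-C1, and none breaks. C7-C3 and C4-C9 drop to single bonds, C3-C4 rises to a double bond, and the triple bond C8-C1 becomes a double bond.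

The one change lies on the alkyne. In the hydrogen member this molecule is ethyne, with a hydrogen atom on C8 and another on C1. In the oxazol-2-yl member, the hydrogen atom on C8 is replaced by an oxazol-2-yl group, a five-membered ring with one oxygen and one nitrogen atom, bonded through the carbon that lies between them. C1 keeps its hydrogen atom. The group therefore sits directly on a reacting atom, one that gains a bond.

Each product is a bicyclic lactone. Its bridgeheads are C7, still bearing chlorine, and C9. Three bridges of two atoms join them: C3-C4, C8-C1, and the carbonyl carbon with the ring oxygen.

Both media use one set of geometries, optimised in the gas phase; either member's barrier starts from the separated molecules; electronic energy and the level B3LYP-D3(BJ)/def2-SVP apply to every barrier here; gaps of 1.0 kcal/mol or less are left uncalled.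

In the gas phase the calculation gives 17.9 kcal/mol for the hydrogen member and 14.9 kcal/mol for the oxazol-2-yl member; the gap is 3.0 kcal/mol, and the lower barrier is the oxazol-2-yl member's.

The hydrogen member's barrier stands at 19.2 kcal/mol and the oxazol-2-yl member's at 15.3 kcal/mol in a conductor-like polarizable continuum model of acetonitrile; the oxazol-2-yl member's is the lower by 3.9 kcal/mol.

The change from the gas phase to the conductor-like model of acetonitrile moves the hydrogen member's barrier by +1.3 kcal/mol and the oxazol-2-yl member's by +0.4 kcal/mol; the gap, the oxazol-2-yl member's barrier less the hydrogen member's, goes from -3.0 kcal/mol to -3.9 kcal/mol: a move of 0.9 kcal/mol.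

Among 550 counted pairs that 320 reactions of the class form, 1.2 kcal/mol is the median size of a barrier's move and 0.5 kcal/mol that of a gap's; eight of ten gaps move by 0.9 kcal/mol or less; of the 355 pairs with a called gap in the gas phase the order is the same in the conductor-like model of acetonitrile for 319, the other way round for none and too close to call for 36; this pair is one of those counted.

As for a further pair of this class, the gap in the conductor-like model of acetonitrile is usually found within 0.9 kcal/mol of the gap in the gas phase; a barrier by itself moves by 1.2 kcal/mol in the median, at least twice as far as a gap (0.5 kcal/mol); none of these numbers says how accurate the continuum model is.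

Worked on this pair: a move of 0.9 kcal/mol, within the allowance of 0.9 kcal/mol; the oxazol-2-yl member has the lower barrier in the gas phase and in the conductor-like model of acetonitrile alike: the order holds.

How often such an estimate holds was counted on some computed cases of the class; for further cases it may hold less often.

B3LYP-D3(BJ)/def2-SVP puts the gas-phase barriers too low: on the same geometries ωB97M-V/def2-TZVP gives 21.9 kcal/mol for the hydrogen member and 22.1 kcal/mol for the oxazol-2-yl member. By those values the two barriers are too close to rank. In acetonitrile, by the same solvent shifts as above, they become 23.2 kcal/mol for the hydrogen member and 22.5 kcal/mol for the oxazol-2-yl member, so there the two barriers are too close to rank.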